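`C[C:2]#[N+:5][S-:9].CO/[CH:6]=[CH:8]/C=O`

A methyl group sits on C2 of `C[C:2]#[N+:5][S-:9]`, the carbon at one end of the chain C2, N5, S9. C2 is triply bonded to N5, N5 bears the formal positive charge, and the terminal S9 bears the formal negative charge. In `CO/[CH:6]=[CH:8]/C=O` a methoxy group sits on C6, and C8, its neighbour across the carbon-carbon double bond, carries the formyl group. Each of these two alkene carbons also holds one hydrogen. The whole step as drawn is `C[C:2]#[N+:5][S-:9].CO/[CH:6]=[CH:8]/C=O>>CO[C@H:6]1[C:2](C)=[N:5][S:9][C@@H:8]1C=O`. Three atoms of the first molecule and two of the second end up in one ring. The two ends of the chain, C2 and S9, are the atoms that meet the alkene. C2 meets C6, the carbon with the methoxy group, so C2-C6 is a new bond. S9 meets C8, the carbon with the formyl group, so S9-C8 is a new bond. Two bonds form in this step, and none breaks. The triple bond C2-N5 drops to a double bond, and C6-C8 drops to a single bond. The formal charges on N5 and S9 are gone in the product, which is drawn with no formal charge on any atom. The ring of `CO[C@H:6]1[C:2](C)=[N:5][S:9][C@@H:8]1C=O` has five atoms: C6, C2, N5, S9 and C8. Within it S9 is bonded to N5 and C8, and C2 keeps its methyl group and stands double-bonded to N5. C6 keeps the methoxy group and C8 keeps the formyl group, both outside the ring, so these two groups lie on neighbouring ring carbons. Each of those two carbons now has four single bonds and is a stereocentre as drawn. The carbon-oxygen double bond of the formyl group stays as it is in the drawn product. In the transition state of this step the carbon-oxygen double bond of the formyl group lies s-cis to the reacting double bond C6-C8.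

Energies are electronic, at B3LYP-D3(BJ)/def2-SVP; the barrier is counted from the complex of the two partners; each number in a solvent rests on single points at the gas-phase geometries and is set against the gas phase; 0.5 kcal/mol or less counts as about the same. For this step the calculation gives a barrier of 16.5 kcal/mol in the gas phase. With the conductor-like model, acetonitrile raises the barrier by 0.5 kcal/mol; toluene raises it by 0.3 kcal/mol: both count as about the same as in the gas phase. With SMD, acetonitrile raises the barrier by 0.5 kcal/mol; toluene raises it by 0.6 kcal/mol: the first counts as about the same as in the gas phase. For each solvent the two continuum models, the conductor-like one and SMD, give barriers within 0.5 kcal/mol of each other. The charges are IAO charges. The labelled atoms as drawn are C2, N5, S9, C6 and C8: C2-C6 and S9-C8 form at them, C2-N5 drops to a double bond and C6-C8 drops to a single bond. Signs aside, the labelled atoms bear 0.12 e less charge at the transition state than at the reactant end of the path. Of every 100 of the 7,221 steps computed alike whose labelled atoms bear over 0.10 e less charge, signs aside, at the transition state, acetonitrile in the conductor-like model lowers the barrier in 31, leaves it about the same in 37 and raises it in 32: this step is one of the 37 with about the same barrier; in SMD acetonitrile leaves this step's barrier about the same.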